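The bonds to make and break carry their atom labels in the reaction as drawn: `C/[N+:3]([CH2-:8])=[CH:5]/C#N.C[C:1]#[C:9]C=O>>C[N:3]1[CH2:8][C:9](C=O)=[C:1](C)[C@H:5]1C#N`. As drawn, from left to right, this step is a 1,3-dipolar cycloaddition of an azomethine ylide to an alkyne.

Two bonds have to be made, C5-C1 and C8-C9, and the drawing has no bond to break. Two molecules stand on the left. The ylide is a short open chain: N3 carries a formal positive charge and a methyl group, with a single bond to C8 and a double bond to C5. C8 is a methylene end with a formal negative charge. C5 has one hydrogen and a cyano group. The partner is a small alkyne, with C1 and C9 joined by the triple bond. C1 bears a methyl group and C9 bears an aldehyde group. One neutral molecule stands on the right, a five-membered ring with one nitrogen in it. C8-C9 joins the methylene end of the ylide to the alkyne carbon with the aldehyde group, and C5-C1 joins the carbon with the cyano group to the alkyne carbon with the methyl group. C1-C9 is now the double bond of the ring. N3 is now an amine nitrogen, singly bonded to both C8 and C5. C5 is now a stereocentre, drawn with one defined configuration.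

By reaction energy is meant the difference between the separate, relaxed molecules of the two sides; the two levels differ in how the energy is computed, not in the structures: the geometries are those of B3LYP-D3(BJ)/def2-SVP; electronic energies in the gas phase are used throughout. The reaction energy of this step is -74.1 kcal/mol at M06-2X/def2-TZVP, -79.4 kcal/mol at ωB97M-V/def2-TZVP; the shift is -5.3 kcal/mol. Over 482 counted steps of this class, the same change of level shifts the reaction energy by -5.5 kcal/mol in the median, by -6.7 kcal/mol to -4.3 kcal/mol in eight of ten; among those counted, this step lies inside that span. For a further step of this class, the class's rule gives that step's reaction energy at ωB97M-V/def2-TZVP as the one at M06-2X/def2-TZVP less 5.5 kcal/mol, allowing 1.2 kcal/mol, that span's farthest reach from its median; the margin is on the shift between the two levels alone, not on how accurate either level is. This step by the rule: -74.1 kcal/mol less 5.5 kcal/mol comes to -79.6 kcal/mol, where ωB97M-V/def2-TZVP gives -79.4 kcal/mol; the two values lie 0.2 kcal/mol apart, inside the margin.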